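`CC/[C:6](C)=[S+:8]/[O-:4].FC(F)(F)[C:2]#[C:9]C(F)(F)F`

The bonds to be made are C6-C2 and O4-C9, in `CC/[C:6](C)=[S+:8]/[O-:4].FC(F)(F)[C:2]#[C:9]C(F)(F)F>>CC[C@@:6]1(C)[S:8][O:4][C:9](C(F)(F)F)=[C:2]1C(F)(F)F`. As drawn, from left to right, this step is a 1,3-dipolar cycloaddition of a sulfine (a thiocarbonyl oxide) to an alkyne.

For a synthetic chemist the drawing is the place to begin, so read the left side. The sulfine carries an ethyl group and a methyl group on C6, C6 is doubly bonded to S8, and S8 holds O4. As drawn, S8 bears a formal positive charge and O4 a formal negative one. In the alkyne, C2 and C9 are joined by a triple bond, and each of them carries a trifluoromethyl group. With the same group on both alkyne carbons, the drawing comes out the same whichever of them ends up on C6.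

Now the right side. The ring holds five atoms, in the order C6, S8, O4, C9, C2, and closes back onto C6. Three of the ring atoms come from the sulfine and two from the alkyne. C6-S8 drops to a single bond. C2-C9 is a double bond on this side. S8 and O4 stay joined in the drawing, and the formal charges are gone. C2 has taken C6 as a new neighbour, and C9 has taken O4. The ethyl, methyl and trifluoromethyl groups are carried through untouched. C6 now has four different groups on it, namely ethyl, methyl, S8 and C2, and the drawing gives it one fixed configuration.

That leaves several things to ask. Where along the path does the transition state lie? How high is the climb to it? Do the two new bonds form together or one after the other? And how much energy comes out over the whole step?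

Unless something else is named, an energy here is an electronic energy at B3LYP-D3(BJ)/def2-SVP in the gas phase, and a barrier is counted from the complex of the two partners, and charges are IAO charges and bond orders are Wiberg bond orders in the IAO basis.

Follow the reaction from the reactant end. The things to watch are two distances, C6 to C2 and O4 to C9, and the bond order across each. 3% into the stretch of the path in which the bonds change, the electronic energy at B3LYP-D3(BJ)/def2-SVP in the gas phase stands at 8.0 kcal/mol above the complex of the two partners; C6-C2 is 2.85 Å long (bond order 0.04), O4-C9 is 2.41 Å long (0.09).

Next comes the top of the path. Where does the transition state lie? The transition state comes at 39% of the stretch of the path in which the bonds change, and judged by how far the bond changes have come, the transition state is early.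

How high is that top? The climb comes out as a 14.2 kcal/mol barrier in electronic energy above the complex of the two partners at B3LYP-D3(BJ)/def2-SVP in the gas phase. Beside it stands a 20.2 kcal/mol barrier in electronic energy above the complex of the two partners at ωB97M-V/def2-TZVP//B3LYP-D3(BJ)/def2-SVP in the gas phase.

Now the timing of the two new bonds. Do they change together or one after the other? C6-C2 is half changed at 56% of the stretch of the path in which the bonds change, and O4-C9 is half changed at 50% of that stretch. The path runs in one stage.

Then the eye goes back to the same two distances, toward the close of the stretch. 99% into the stretch of the path in which the bonds change, the electronic energy at B3LYP-D3(BJ)/def2-SVP in the gas phase stands at 34.1 kcal/mol below the complex of the two partners; C6-C2 is 1.64 Å long (bond order 0.93), O4-C9 is 1.37 Å long (1.06). The point at 99% of that stretch is not the path's end: its energy stands 23.1 kcal/mol above the minimum at the product end of the path. The calculation gives the step a -57.2 kcal/mol reaction energy in electronic energy between the minima at the two ends of the path at B3LYP-D3(BJ)/def2-SVP in the gas phase. Oxidised sulfur needs a larger basis than def2-SVP. This step's reaction energy is better taken from ωB97M-V/def2-TZVP, which on the same geometries gives -49.7 kcal/mol.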